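Question: for the step `C#[C:1][O:9][CH2:3][O:8]C>>[O:9]=[CH2:3].C#[C:1][O:8]C`, what does a forecast made from the structures alone say about the barrier, the two bonds at C1 and the look of the transition state, and what does the calculation give?

The forecaster pictured the step as one four-centre event, in which the alkynyl group would shift from one oxygen to the other. The forecaster reasoned that such a shift in a ring of four atoms should be costly, and it thought the cost would exceed that of a six-centre shift. Some relief was expected from the groups involved. The forecaster argued that C1 could take up and release partial bonding to oxygen without a full build-up of charge. It reasoned that the acetal carbon should be ready to give up one of its two oxygens, and that the developing carbonyl group would stabilise the departing fragment. The forecaster held that poor overlap between the lone pair on O8 and the alkyne would keep the barrier up, and on that reasoning it guessed its value. The forecaster judged that the two sides should lie near each other in energy, so it expected bond making and bond breaking to be balanced at the transition state. The forecaster thought that the forming bond at C1 would still be long there. It reasoned that the breaking bond at C1 should be short in the reactant and would be stretched at the transition state.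

The structures as drawn fix the frame. In the reactant `C#[C:1][O:9][CH2:3][O:8]C` the alkynyl carbon C1 carries O9, O9 is bonded to the methylene carbon C3, and C3 carries the methoxy oxygen O8. In the products `[O:9]=[CH2:3]` and `C#[C:1][O:8]C` the methoxy oxygen sits on C1, and C3 keeps O9 alone. Between these pictures O8-C1 forms, O9-C1 breaks and C3-O8 breaks, while C3-O9 rises to a double bond. The four reacting atoms C1, O9, C3 and O8 make up a ring of four atoms at the saddle point.

For the geometry of that ring the calculation gives 1.48 Å for O8-C1 and 1.69 Å for O9-C1 and 1.63 Å for C3-O8 at the transition state. Of the two bonds at C1, O8-C1 at the transition state, 1.48 Å, is shorter than O9-C1, 1.69 Å. Before the electronic description a word on its terms: charges are IAO charges and bond orders are Wiberg bond orders in the IAO basis, at B3LYP-D3(BJ)/def2-SVP on the data set's geometries. The ring bonds at the saddle point appear as O8-C1 with a bond order of 0.78 at the transition state, O9-C1 with a bond order of 0.53 and C3-O8 with a bond order of 0.63. The bond that becomes the carbonyl group appears as C3-O9 with a bond order of 1.20. On how much of its change each has made: O8-C1 has made 68% of its change in bond order, and O9-C1 has made 52% of its change in bond order. For the remaining bond, C3-O8 has made 36% of its change in bond order. As an overall figure, on average the three forming and breaking bonds stand at 52% of their change in bond order. The charges the calculation gives on the two oxygens are -0.45 e on O9 and -0.19 e on O8.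

Now the energies, with their convention stated once: barriers are counted from the reactant as the data set optimised it on its own; unless something else is named they are given in electronic energy, in the gas phase, at B3LYP-D3/TZVP. The energies are the RGD1 data set's own, at B3LYP-D3/TZVP; the set assigned the saddle point to this reaction with a trained classifier and reports no path followed from it at a DFT level; bond orders and charges are ours, at B3LYP-D3(BJ)/def2-SVP on the data set's geometries. For the forward direction the calculation gives a 67.6 kcal/mol barrier in electronic energy at B3LYP-D3/TZVP in the gas phase (above the reactant as the data set optimised it on its own). Between the two sides it gives a reaction energy of 12.8 kcal/mol in electronic energy at B3LYP-D3/TZVP in the gas phase (between the molecules of the two sides, each as the data set optimised it on its own). At this level the calculation puts the separate products further uphill than the guess of two sides near each other in energy implied. For the back reaction it gives a 54.7 kcal/mol reverse barrier in electronic energy at B3LYP-D3/TZVP in the gas phase (above the separate products, each as the data set optimised it on its own).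

The verdicts come guess by guess. On the height of the barrier: the blind forecast of 48.0 kcal/mol for the barrier in electronic energy at B3LYP-D3/TZVP in the gas phase (above the reactant as the data set optimised it on its own) came out 19.6 kcal/mol too low. On the bond that forms at C1: the blind forecast of 1.95 Å for O8-C1 at the transition state came out 0.47 Å too long. On the bond that breaks at C1: the forecast of 1.85 Å for O9-C1 came out 0.16 Å too long. On the look of the saddle point: the blind forecast that the transition state would be central holds: this is a central transition state.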